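In `Fc1ccccc1[C@@H:5]1[CH:9]=[CH:1][O:6]1>>Fc1ccccc1/[CH:5]=[CH:9]/[CH:1]=[O:6]`, how long is the carbon-oxygen bond that breaks at the saddle point, and how high does that saddle point lie?

The step drawn here, read from left to right, is a four-electron ring opening of a 2H-oxete.

The reactant holds a four-membered ring with one oxygen atom and one carbon-carbon double bond. Reading round it, C5 is bonded to O6 and to C9, C9 carries the double bond to C1, and C1 closes the ring at O6. C5 also bears one hydrogen and a fluorophenyl ring, whose fluorine stands on the carbon next to the point of attachment. This aryl group is the one substituent on the four-membered ring, and C9 and C1 each carry a hydrogen. The product is an open chain: the aryl group, then C5 and C9 joined by a double bond, then C1 and O6 as an aldehyde group.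

For what comes next, by bond order is meant the Wiberg bond order in the IAO basis, by charge the IAO charge, at B3LYP-D3(BJ)/def2-SVP. One bond breaks, O6-C5. O6-C1 rises to a double bond, C9-C5 rises to a double bond, and C1-C9 drops to a single bond. How stretched is O6-C5 at the saddle point? How far have the three remaining bonds moved by then? Where between reactant and product does that point lie?

The calculation places O6-C5 at 1.48 Å at the reactant end of the path and O6-C5 at 1.96 Å at the transition state. The optimised saddle point shows an O6-C5 bond order of 0.51, and O6-C5 has covered 46% of the way to its product bond order. For the remaining bonds, the same structure has an O6-C1 bond order of 1.33, a C9-C5 bond order of 1.18 and a C1-C9 bond order of 1.56. The transition state is central, and along the path the bonds change in one stage.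

Does charge gather on O6 as its bond to C5 parts? The computed charges give O6 with a charge of -0.37 e at the reactant end of the path and O6 with a charge of -0.43 e at the transition state. For the carbon at the other end of that bond, the path has C5 with a charge of 0.11 e at the reactant end of the path and C5 with a charge of 0.07 e at the transition state.

What remains is the height of the saddle point, and how it depends on the method and the surrounding medium. Unless something else is named, an energy here is an enthalpy at ωB97M-V/def2-TZVP on geometries from B3LYP-D3(BJ)/def2-SVP in the gas phase, and a barrier is counted from the reactant at its lowest located minimum. For the functionals examined, keeping the structures of the saddle point and of the minima on both sides as B3LYP-D3(BJ)/def2-SVP gave them, the barrier in enthalpy above the reactant at its lowest located minimum in the gas phase is 17.8 kcal/mol at B3LYP-D3(BJ)/def2-SVP, 24.4 kcal/mol at M06-2X/6-311+G(d,p), 19.8 kcal/mol at PBE0-D3(BJ)/def2-TZVP, 23.7 kcal/mol at ωB97X-D/def2-SVP and 21.9 kcal/mol at ωB97M-V/def2-TZVP. With a continuum around the molecule, going from the gas phase to a conductor-like polarizable continuum model of acetonitrile at B3LYP-D3(BJ)/def2-SVP, in electronic energy, lowers the barrier, counted from the reactant at its lowest located minimum, by 2.6 kcal/mol. Going from the gas phase to a conductor-like polarizable continuum model of toluene at B3LYP-D3(BJ)/def2-SVP, in electronic energy, lowers the barrier, counted from the reactant at its lowest located minimum, by 1.3 kcal/mol.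

Where does the step end? The open-chain product closes the step with a reaction energy in enthalpy between the separate, relaxed molecules of the two sides at ωB97M-V/def2-TZVP//B3LYP-D3(BJ)/def2-SVP in the gas phase that comes to -28.2 kcal/mol.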